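The case discussed here begins with the alkene `[CH2:7]=[CH:4]C(F)(F)F`, which carries a trifluoromethyl group on C4 and a plain methylene end at C7. Its partner is a peroxy acid, and the 3-nitrophenyl member is drawn in full as `FC(F)(F)[CH:4]=[CH2:7].O=[N+]([O-])c1cccc([C:5](=[O:8])[O:6][OH:3])c1>>FC(F)(F)[C@H:4]1[CH2:7][O:3]1.O=[N+]([O-])c1cccc([C:5]([OH:8])=[O:6])c1`. The cyclopentyl member differs in one place only, the group on C5. As drawn, C5 keeps its three neighbours throughout, and the group stands one atom away from O6 and O8. Those two oxygens do take part in the bond changes: O3-O6 breaks and H3-O8 forms. Further out, O3-H3 breaks, while C7-O3 and C4-O3 form, closing a ring at the alkene. In the drawn acid product, O6-C5 rises to a double bond and C5-O8 drops to a single bond, while in the epoxide C4-C7 drops to a single bond.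

The forecaster reasoned that a 3-nitrophenyl group would pull electron density away from the percarboxyl group. It reasoned that the acid fragment would then be a better leaving group. A cyclopentyl group was thought to push density the other way and leave O3 less electrophilic. The forecaster expected the 3-nitrophenyl member to have the lower barrier, and it guessed the size of the gap as well.

Unless something else is named, an energy here is an electronic energy at ωB97M-V/def2-TZVP on geometries from B3LYP-D3(BJ)/def2-SVP in the gas phase, and a barrier is counted from the separated molecules. The blind forecast that the 3-nitrophenyl member would have the lower barrier holds: the barrier in electronic energy above the separated molecules at ωB97M-V/def2-TZVP//B3LYP-D3(BJ)/def2-SVP in the gas phase for the cyclopentyl member, 31.2 kcal/mol, is higher than that for the 3-nitrophenyl member, 27.6 kcal/mol. On the size of the gap, the blind forecast of 3.5 kcal/mol for the gap by which the 3-nitrophenyl member would lie below the other, both barriers taken in electronic energy above the separated molecules at ωB97M-V/def2-TZVP//B3LYP-D3(BJ)/def2-SVP in the gas phase, came out 0.1 kcal/mol too small, which counts as a hit. Stated from one member to the other, the barrier in electronic energy above the separated molecules at ωB97M-V/def2-TZVP//B3LYP-D3(BJ)/def2-SVP in the gas phase of the 3-nitrophenyl member lies 3.6 kcal/mol below that of the cyclopentyl member.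

The transition states come next. By bond order is meant the Wiberg bond order in the IAO basis, at B3LYP-D3(BJ)/def2-SVP. The transition state is early in both members. O3-O6 and H3-O8 end on the neighbours of C5, and they are the bonds to ask about at the outset. Across the pair, the two members are about the same in the mean share of their change in bond order that the several forming and breaking bonds have made, the share of its change in bond order that H3-O8 has made, the share of its change in bond order that O3-H3 has made, the share of its change in bond order that O3-O6 has made and the synchronicity, all at the transition state.

The alkene carbons are where the two members part. At C7, the share of its change in bond order that C7-O3 has made at the transition state of the cyclopentyl member, 47%, is larger than that at the transition state of the 3-nitrophenyl member, 37%. At C4, the share of its change in bond order that C4-O3 has made at the transition state of the 3-nitrophenyl member, 39%, is larger than that at the transition state of the cyclopentyl member, 33%.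

Each member can also be read on its own. At the transition state of the cyclopentyl member, O3-O6 and C7-O3 are about equally far along, while C4-O3 is further along than O3-H3 at the transition state of the cyclopentyl member. The same bonds can be read in the partner peroxy acid. At the transition state of the 3-nitrophenyl member, C4-O3 and C7-O3 are about equally far along, while at the transition state of the 3-nitrophenyl member, O3-H3 is less advanced than O3-O6.

Both paths end in the epoxide `FC(F)(F)[C@H]1CO1` and the carboxylic acid of the group on C5, and the reaction energy in electronic energy between the separate, relaxed molecules of the two sides at ωB97M-V/def2-TZVP//B3LYP-D3(BJ)/def2-SVP in the gas phase for the 3-nitrophenyl member, -49.6 kcal/mol, is lower than that for the cyclopentyl member, -47.5 kcal/mol. The pair of barriers has one further reading: the barrier in electronic energy above the separated molecules at B3LYP-D3(BJ)/def2-SVP in the gas phase for the 3-nitrophenyl member, 16.5 kcal/mol, is lower than that for the cyclopentyl member, 18.6 kcal/mol.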